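`O=C1CC[N+:8](=[CH2:7])[N-:1]1.CNC(=O)[CH:3]=[CH2:4]`

One group changes, and I fix it now: the group on C3 of the alkene. In `C=CC(=O)NC` it is methylcarbamoyl; in `C=CC1CC1` it is cyclopropyl. Everything else is identical, and the partner in both reactions is `C=[N+]1CCC(=O)[N-]1`. I write one case out in full: `O=C1CC[N+:8](=[CH2:7])[N-:1]1.CNC(=O)[CH:3]=[CH2:4]>>CNC(=O)[C@@H:3]1[N:1]2C(=O)CC[N:8]2[CH2:7][CH2:4]1`. The change sits right on an atom that gains a bond: N1-C3 forms at C3, and C7-C4 forms at the other alkene carbon. C7-N8 drops to a single bond, and so does C4-C3. N1, C3, C4, C7 and N8 end up in one new ring.

I have two questions. How high is the barrier with each group? And what happens at each new bond when the group changes?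

Energies now, and I fix what they mean: unless something else is named, an energy here is an electronic energy at ωB97M-V/def2-TZVP on geometries from B3LYP-D3(BJ)/def2-SVP in the gas phase and a barrier is counted from the separated molecules. In the calculation, going from the cyclopropyl member to the methylcarbamoyl member lowers the barrier in electronic energy above the separated molecules at ωB97M-V/def2-TZVP//B3LYP-D3(BJ)/def2-SVP in the gas phase by 7.4 kcal/mol, from 7.7 kcal/mol to 0.3 kcal/mol.

Now each transition state, one bond at a time. The group stands on C3. The bond to ask about now is N1-C3. N1-C3 at the transition state of the cyclopropyl member, 2.37 Å, is shorter than that bond at the transition state of the methylcarbamoyl member, 2.41 Å. That bond is done. I move to the other alkene carbon, C4, and its new bond, C7-C4. C7-C4 at the transition state of the cyclopropyl member, 2.11 Å, is longer than that bond at the transition state of the methylcarbamoyl member, 2.04 Å.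

Next, how far has each bond come? I fix the terms: the bond orders are of Wiberg's kind, in the IAO basis, at B3LYP-D3(BJ)/def2-SVP. I take one member alone. C7-C4 is further along than N1-C3 at the transition state of the methylcarbamoyl member. Across the pair, the two members are about the same in the share of its change in bond order that C7-C4 has made and the share of its change in bond order that N1-C3 has made, all at the transition state. Where do these saddle points sit on the path? The transition state is early in both members.

Where does each step end? Both products carry the new ring. By the calculation, the reaction energy in electronic energy between the separate, relaxed molecules of the two sides at ωB97M-V/def2-TZVP//B3LYP-D3(BJ)/def2-SVP in the gas phase for the methylcarbamoyl member, -49.5 kcal/mol, is lower than that for the cyclopropyl member, -47.5 kcal/mol.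

I return to the barrier, and the calculation adds that the barrier in electronic energy above the separated molecules at B3LYP-D3(BJ)/def2-SVP in the gas phase for the methylcarbamoyl member, -6.5 kcal/mol, is lower than that for the cyclopropyl member, 2.1 kcal/mol.

Does the C7-C4 distance at the transition state go along with the barrier here?

In this pair the lower barrier in electronic energy above the separated molecules at ωB97M-V/def2-TZVP//B3LYP-D3(BJ)/def2-SVP in the gas phase goes with the shorter C7-C4 distance at the transition state.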